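A: Start from the drawing, `C[C@H]1[CH2:6][CH:9]=[CH:3][C@H:1]1O`. It is a five-membered carbon ring with one double bond, C9-C3. C1 carries the hydroxyl group and H1. C6 carries H6 and sits next to the carbon that bears the methyl group. C1 and C6 are the two saturated carbons on either side of the double bond.

B: And the products?

A: `C[C@H]1[CH:6]=[CH:9][CH:3]=[C:1]1O` and `[H][H]`. C6-H6 breaks, C1-H1 breaks, and H6-H1 forms. In the ring, C6-C9 rises to a double bond, C9-C3 drops to a single bond, and C3-C1 rises to a double bond. The hydroxyl group ends up on a doubly bonded carbon.

B: What would one expect from the structures alone?

A: The forecaster reasoned that six electrons move in a cyclic array, so the path should run in a single stage. It reasoned that two carbon-hydrogen bonds would have to be stretched before the new bond between the hydrogens could pay anything back. The forecaster thought that the product would gain only a conjugated diene and an enol, so the barrier was expected to stay costly. The forecaster argued that the hydroxyl group would make H1 hydridic and that H6 would be the acidic one. From that polarization it expected C6-H6 to lengthen before H6-H1 develops. The transition state was expected to lie midway between the two ends.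

B: Then walk the path. Conventions before anything else.

A: For the energies, the level is B3LYP-D3(BJ)/def2-SVP in the gas phase and the energies are given in electronic energy, unless something else is named; a barrier is counted from the minimum at the reactant end of the path. For the bonding, charges are IAO charges and bond orders are Wiberg bond orders in the IAO basis.

B: Where do the two hydrogens stand near the reactant end of the stretch?

A: Look at the gap between H6 and H1 and at the two bonds that hold them to carbon: 4% into the stretch of the path in which the bonds change, the electronic energy at B3LYP-D3(BJ)/def2-SVP in the gas phase stands at 22.8 kcal/mol above the minimum at the reactant end of the path; H6-H1 is 1.61 Å long (bond order 0.03), C6-H6 is 1.14 Å long (0.88), C1-H1 is 1.19 Å long (0.84).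

B: Next I would watch the top. Where does it lie, and how high?

A: On its place, the transition state comes at 43% of the stretch of the path in which the bonds change. The calculation gives a barrier of 55.2 kcal/mol in electronic energy above the minimum at the reactant end of the path at B3LYP-D3(BJ)/def2-SVP in the gas phase. On the same geometry it gives a barrier of 60.8 kcal/mol in electronic energy above the minimum at the reactant end of the path at ωB97M-V/def2-TZVP//B3LYP-D3(BJ)/def2-SVP in the gas phase.

B: And the guessed height?

A: On that, the blind forecast of 56.0 kcal/mol for the barrier in electronic energy above the minimum at the reactant end of the path at B3LYP-D3(BJ)/def2-SVP in the gas phase came out 0.8 kcal/mol too high, which counts as a hit.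

B: What about the position of the top?

A: There, the blind forecast that the transition state would be central holds: judged by how far the bond changes have come, the transition state is central.

B: Now the two bonds from carbon to hydrogen. Does one of them go ahead of the other?

A: The calculation says that along the path C1-H1 and C6-H6 change together.

B: And the sequence that the forecaster committed to?

A: On the sequence, the blind forecast that C6-H6 would change before H6-H1 along the path stays open: the calculation does not settle it.

B: Is there any break in the path, a second episode?

A: On the shape, the forecast that the path would run in one stage holds: the path runs in one stage.

B: Then finish at the product end. What should I look at there?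

A: The same three distances, now with the pair of hydrogens leaving the ring: 94% into the stretch of the path in which the bonds change, the electronic energy at B3LYP-D3(BJ)/def2-SVP in the gas phase stands at 38.7 kcal/mol above the minimum at the reactant end of the path; H6-H1 is 0.79 Å long (bond order 0.91), C6-H6 is 2.04 Å long (0.06), C1-H1 is 2.13 Å long (0.05).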